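I start with the ring in which the bonds change, and I read it off the step as drawn: `Fc1ccc([N:9]=[N+:1]=[N-:6])cc1.C[C:4](C(=O)C(F)(F)F)=[CH2:2]>>C[C@@:4]1(C(=O)C(F)(F)F)[N:9](c2ccc(F)cc2)[N:1]=[N:6][CH2:2]1`. At the saddle point the reacting atoms form a ring of five atoms: N9, N1, N6, C2 and C4. The step drawn here, read from left to right, is a 1,3-dipolar cycloaddition of an azide to an alkene.

Now the atoms. N9 carries the benzene ring with its fluorine. N6 is the terminal nitrogen of the azide. C2 is the methylene end of the alkene. C4 carries a methyl group and a carbonyl group, and that carbonyl carbon bears a trifluoromethyl group. Two bonds form: N9-C4 and N6-C2. C4-C2 drops to a single bond. N9-N1 drops to a single bond. The transition state is s-trans: the carbonyl group on C4 has its oxygen on the side of its bond to C4 away from the double bond C4-C2.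

I have one set of structures. The saddle point and the minima on both sides were optimised at B3LYP-D3(BJ)/def2-SVP. Every other level is a single point on those geometries. So I have three open questions. How high is the barrier at the level that found the structures? What does each other level give for it? How far does each of them stand from that first value?

I fix the terms now: the setting, unless another is named: electronic energy, B3LYP-D3(BJ)/def2-SVP, the gas phase, with a barrier measured from the separated molecules. I begin with the level that found the structures. The calculation finds an 8.8 kcal/mol barrier in electronic energy above the separated molecules at B3LYP-D3(BJ)/def2-SVP in the gas phase. I keep the basis set and take a second functional, and its single point gives an 8.5 kcal/mol barrier in electronic energy above the separated molecules at PBE0-D3(BJ)/def2-SVP//B3LYP-D3(BJ)/def2-SVP in the gas phase. A third functional on that basis set brings a 13.2 kcal/mol barrier in electronic energy above the separated molecules at ωB97X-D/def2-SVP//B3LYP-D3(BJ)/def2-SVP in the gas phase. I keep the third functional and change the basis set, and I arrive at an 18.2 kcal/mol barrier in electronic energy above the separated molecules at ωB97X-D/def2-TZVP//B3LYP-D3(BJ)/def2-SVP in the gas phase.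

Now the whole step, from the left side to the right side. I take the levels in the same order. I start from a -23.1 kcal/mol reaction energy in electronic energy between the separate, relaxed molecules of the two sides at B3LYP-D3(BJ)/def2-SVP in the gas phase. The second functional returns a -30.5 kcal/mol reaction energy in electronic energy between the separate, relaxed molecules of the two sides at PBE0-D3(BJ)/def2-SVP//B3LYP-D3(BJ)/def2-SVP in the gas phase. The third functional yields a -30.2 kcal/mol reaction energy in electronic energy between the separate, relaxed molecules of the two sides at ωB97X-D/def2-SVP//B3LYP-D3(BJ)/def2-SVP in the gas phase. Its single point on the other basis set comes to a -22.2 kcal/mol reaction energy in electronic energy between the separate, relaxed molecules of the two sides at ωB97X-D/def2-TZVP//B3LYP-D3(BJ)/def2-SVP in the gas phase.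

Back to the barrier, and to the last question. How far does each level stand from the first value? I take the second functional now: set against B3LYP-D3(BJ)/def2-SVP, PBE0-D3(BJ)/def2-SVP//B3LYP-D3(BJ)/def2-SVP moves the barrier, counted from the separated molecules, by 0.3 kcal/mol: the two values count as about the same; both barriers are in electronic energy in the gas phase. Then I turn to the third functional: set against B3LYP-D3(BJ)/def2-SVP, ωB97X-D/def2-SVP//B3LYP-D3(BJ)/def2-SVP raises the barrier, counted from the separated molecules, by 4.4 kcal/mol; both barriers are in electronic energy in the gas phase. I finish with that functional on the other basis set: set against B3LYP-D3(BJ)/def2-SVP, ωB97X-D/def2-TZVP//B3LYP-D3(BJ)/def2-SVP raises the barrier, counted from the separated molecules, by 9.4 kcal/mol; both barriers are in electronic energy in the gas phase.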